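Student: Where on its path does the saddle point of this step lie, and how does it stand among steps of its kind: `O=[C:4]=[CH:5]Br.C1COC(C[CH:9]=[O:2])O1>>O=[C:4]1[C@@H:5](Br)[C@@H:9](CC2OCCO2)[O:2]1`?

Tutor: Let us start with the bonds. Two bonds form, C5-C9 and C4-O2. Two bonds that are drawn double on the left change as well: C5-C4 drops to a single bond, and C9-O2 drops to a single bond. These four bonds all lie among the same four atoms: C4, C5, C9 and O2.

As drawn, from left to right, this step is a [2+2] cycloaddition of a ketene with a carbonyl compound to a beta-lactone.

Now let us take the molecules one at a time and see what each one brings to those four atoms. The ketene is `O=[C:4]=[CH:5]Br`. In it, C5 is double-bonded to C4, and C4 is double-bonded to an oxygen atom that carries no label. C5 bears a bromine atom and one hydrogen. C4 bears nothing beyond that oxygen and C5.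

The carbonyl compound is `[O:2]=[CH:9]CC1OCCO1`, an aldehyde. Its C9 is double-bonded to O2 and bears one hydrogen and a methylene group. That methylene group links C9 to the acetal carbon of a five-membered ring. The ring holds two oxygen atoms and three carbon atoms, and the acetal carbon stands between the two oxygen atoms. None of the bonds of this ring is on our list of bonds that change, and it stands two bonds away from C9.

The beta-lactone is `O=[C:4]1[O:2][C@H:9](CC2OCCO2)[C@@H:5]1Br`. This product has a four-membered ring of three carbon atoms and one oxygen atom. Walk round that ring and you go from C4 to C5, from C5 to C9, from C9 to O2, and from O2 back to C4. C4 is now the carbonyl carbon of the lactone and still bears its unlabelled oxygen. C5 still bears the bromine atom and its hydrogen. C9 still bears its hydrogen and the methylene group with the acetal ring at its end. The bromine atom and that side chain therefore stand on neighbouring ring atoms, and the product is drawn with a defined configuration at both C5 and C9.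

Now to your question: at the saddle point, how far have C5-C9 and C4-O2 come?

A bond's progress is the share made of its change in Wiberg bond order from end to end of the path; the energies, electronic, in the gas phase, at B3LYP-D3(BJ)/def2-SVP, count from the complex of the two partners. The step has a barrier of 22.6 kcal/mol and a reaction energy of -29.5 kcal/mol. The saddle point has C5-C9 at 2.34 Å (bond order 0.27) and C4-O2 at 1.77 Å (bond order 0.44). On the mean the two forming bonds have come 34% of their way at the saddle point; the 342 steps of its class computed alike show a median of 34%, eight of ten between 29% and 41%: this step lies inside that span. These steps split at their median reaction energy, -30.7 kcal/mol: the more downhill half has its saddle points at a median of 32%, the other half at 36%: 4 points apart, the more downhill half the less far along, but step by step the tie is weak (a correlation of +0.33 between reaction energy and progress; under +0.50): in this class the two halves do not part clearly; this step is of the less downhill half. Beside two other classes computed alike, from the most downhill on, each with its median reaction energy and the median of how far the bonds have come at its saddle points: 78 steps of the kind a Diels-Alder reaction with an alkyne as the dienophile: -54.9 kcal/mol, 29%; this step's own class, 342 steps: -30.7 kcal/mol, 34%; 284 steps of the kind a four-electron ring opening of a 1-azetine: -6.2 kcal/mol, 46%. A next step of this step's class has 7 points to allow for around the class's median: eight of ten or more of its steps keep within that.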